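Where between the open molecules and the closed ring does the transition state of this step lie? The reaction as drawn is `C[N-:2][N+:5]#[C:1]c1c(F)c(F)c(F)c(F)c1F.[CH2:8]=[O:3]>>C[N:2]1[N:5]=[C:1](c2c(F)c(F)c(F)c(F)c2F)[O:3][CH2:8]1`. As drawn, from left to right, this step is a 1,3-dipolar cycloaddition of a nitrile imine to a carbonyl group. Here partner A is `C[N-:2][N+:5]#[C:1]c1c(F)c(F)c(F)c(F)c1F`, which bears C1, N2 and N5, and partner B is `[CH2:8]=[O:3]`, which bears O3 and C8.

The drawing settles what has to happen. Two bonds form, C1-O3 and N2-C8. C1 carries the pentafluorophenyl ring, N2 carries a methyl group, and N5 stands between them. C8 carries two hydrogens and is doubly bonded to O3. In the product, O3-C8 drops to a single bond. C1-N5, drawn triple in partner A, is drawn double in the product. What the drawing leaves open is how the new bonds look at the saddle point, and what the whole event costs.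

How long are C1-O3 and N2-C8 at the transition state? The optimised structure has 2.18 Å for C1-O3 and 2.09 Å for N2-C8 at the transition state. For comparison, the calculation has C1-O3 measuring 1.37 Å at the product end of the path and N2-C8 measuring 1.46 Å.

Lengths alone leave a further question: how far has each bond come in electronic terms? By bond order is meant the Wiberg bond order in the IAO basis, by charge the IAO charge, at B3LYP-D3(BJ)/def2-SVP. Read directly, the bond order of N2-C8 at the transition state, 0.35, is larger than that of C1-O3, 0.20. As a share of the whole change, C1-O3 stands at 19% of its change in bond order at the transition state, and N2-C8 stands at 34% of its change in bond order. The two forming bonds have made 26% of their change in bond order on average, and this is an early transition state. As for its course, the path runs in one stage.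

What of C1-N5, O3-C8 and N2-N5 at that point? The saddle point has C1-N5 with a bond order of 2.10 at the transition state, O3-C8 with a bond order of 1.63 and N2-N5 with a bond order of 1.39.

Which partner gives electrons? Partner A has given up 0.19 e of charge at the transition state, and partner B has taken up 0.19 e of charge at the transition state.

How high is the climb, and where does the step end? The level is ωB97M-V/def2-TZVP//B3LYP-D3(BJ)/def2-SVP in the gas phase, the energies are given in free energy (harmonic, 1 M) and a barrier is counted from the separated molecules, unless something else is named. For this step the calculation gives a barrier of 13.9 kcal/mol above the separated molecules, in free energy (harmonic, 1 M) at ωB97M-V/def2-TZVP//B3LYP-D3(BJ)/def2-SVP in the gas phase. The step ends with a -43.8 kcal/mol reaction energy between the separate, relaxed molecules of the two sides, in free energy (harmonic, 1 M) at ωB97M-V/def2-TZVP//B3LYP-D3(BJ)/def2-SVP in the gas phase.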